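`CCC[C:2]([C-:1](C(F)(F)F)[N+:4](C)=[CH2:5])=[O:8]>>CCC[C:2]1=[C:1](C(F)(F)F)[N:4](C)[CH2:5][O:8]1`

`C[N+:4](=[CH2:5])[C-:1](C(F)(F)F)[C:2](C(F)F)=[O:8]>>C[N:4]1[CH2:5][O:8][C:2](C(F)F)=[C:1]1C(F)(F)F`

Taken from left to right as drawn, each of the two reactions is a ring closure of an acyl azomethine ylide to a 4-oxazoline.

The single change between the two structures is the group on C2: a propyl group in the propyl member, a difluoromethyl group in the difluoromethyl member. On the left-hand side of each reaction stands an open chain. In it, C1 carries a formal negative charge and N4 a formal positive charge, N4 is joined to C5 by a double bond, and C2 is joined to O8 by a double bond. On the right-hand side of each reaction stands a neutral molecule with a five-membered ring. That ring runs from O8 through C5, N4 and C1 to C2, and C2 is bonded back to O8. The new bond C5-O8 forms, and it closes the ring. C1-C2 rises to a double bond. N4-C5 drops to a single bond, and C2-O8 drops to a single bond. Both formal charges are gone. On the left-hand side the changed group sits on C2 as the carbonyl carbon. On the right-hand side it sits on the same atom, now a ring carbon. On both sides, then, it stands directly on an atom whose bonds change.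

Reactants and products keep the structures optimised at B3LYP-D3(BJ)/def2-SVP, where their harmonic frequencies are computed as well; a difference of 1.0 kcal/mol or less is too close to call; above that, the lower reaction energy is the more negative or less positive one; one definition serves both members: right-hand side less left-hand side, taken between the reactant and the product, each at its lowest located minimum; what is compared throughout is the reaction energy at B3LYP-D3(BJ)/def2-SVP in the gas phase; a molecule's zero-point-corrected energy takes in, beside the electronic energy, the energy that its harmonic vibrations keep at absolute zero.

For the reaction energy in electronic energy the calculation returns -11.6 kcal/mol for the propyl member and -8.3 kcal/mol for the difluoromethyl member; the two differ by 3.3 kcal/mol, with the propyl member the lower.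

Taken in the zero-point-corrected energy, the reaction energy is -10.5 kcal/mol in the propyl member's case and -7.4 kcal/mol in the difluoromethyl member's, so that the propyl member lies 3.1 kcal/mol lower.

On paper, the difluoromethyl member's reaction forwards and the propyl member's backwards add up to an exchange, whose energy is the difluoromethyl member's reaction energy less the propyl member's.

On going from electronic energy to the zero-point-corrected energy the reaction energy of the propyl member shifts by +1.1 kcal/mol, the one of the difluoromethyl member by +0.9 kcal/mol: the difference goes from +3.3 kcal/mol to +3.1 kcal/mol, a change of 0.2 kcal/mol.

From 33 reactions of this class 30 pairs were formed and counted: this change of the kind of energy shifts a reaction energy by 1.1 kcal/mol and the difference within a pair by 0.1 kcal/mol, median sizes; in eight pairs out of ten the difference changes by at most 0.2 kcal/mol; of 23 pairs with a lower member in electronic energy, that member is still the lower in the zero-point-corrected energy in 23, the other one in none, and the call is too close in none; this pair is one of the pairs counted for the class.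

Given a further pair from this class, take the difference in the zero-point-corrected energy to be its value in electronic energy: within 0.2 kcal/mol of that value eight times out of ten; the ranking is kept in 23 of 23 ranked pairs; single reaction energies are shifted at least twice as much, 1.1 kcal/mol against 0.1 kcal/mol in the median; what is measured is the change of the kind of energy, not the error of the harmonic treatment.

This pair's own difference changes by 0.2 kcal/mol between the two settings, within the rule's 0.2 kcal/mol; the propyl member stays the lower member, in electronic energy and in the zero-point-corrected energy.

How often such an estimate holds was counted on some computed cases of the class; for further cases it may hold less often.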